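`C[S:1]Cc1ccoc1.C[CH:6](C)[Br:7]`

Sulfur S1 of the sulfide carries a methyl group and a furylmethyl group, whose methylene links it to the furan ring. C6 of the alkyl bromide carries two methyl groups, one hydrogen and Br7. Drawn with its labels, the step is `C[S:1]Cc1ccoc1.C[CH:6](C)[Br:7]>>C[S@@+:1](Cc1ccoc1)[CH:6](C)C.[Br-:7]`. The step drawn here, read from left to right, is a bimolecular alkylation of a sulfide by an alkyl halide to a sulfonium salt. The S1-C6 bond forms and the C6-Br7 bond breaks, and two neutral molecules on the left become a sulfonium cation and a bromide anion on the right.

The forecaster reasoned that the neutral sulfide would have to build charge from nothing and would depend on the polar medium. The forecaster thought that the furylmethyl group would slightly damp the nucleophilicity of sulfur. It reasoned that the two methyl groups on C6 should hinder the approach from the side opposite Br7. It concluded that the secondary carbon would raise the barrier against a methyl analogue. For the overall energy, the forecaster reasoned that the medium would strongly stabilise the sulfonium ion and especially the bromide. It thought that the new bond to a secondary carbon would be somewhat weaker than the carbon-bromine bond that is lost. The forecaster concluded that the step would run moderately downhill.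

For all that comes next, unless something else is named, an energy here is an electronic energy at ωB97M-V/def2-TZVP on geometries from B3LYP-D3(BJ)/ma-def2-SVP (with p functions on hydrogen) in a conductor-like polarizable continuum model of acetonitrile, and a barrier is counted from the separated molecules; the geometries were optimised in that medium too. The first number to ask for is the height of the saddle point. The saddle point carries a barrier in electronic energy above the separated molecules at ωB97M-V/def2-TZVP//B3LYP-D3(BJ)/ma-def2-SVP (with p functions on hydrogen) in a conductor-like polarizable continuum model of acetonitrile that comes to 18.6 kcal/mol. The blind forecast of 25.0 kcal/mol for the barrier in electronic energy above the separated molecules at ωB97M-V/def2-TZVP//B3LYP-D3(BJ)/ma-def2-SVP (with p functions on hydrogen) in a conductor-like polarizable continuum model of acetonitrile was 6.4 kcal/mol too high.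

That figure is one of several for the same saddle point. Zero-point energy comes next, with a barrier in electronic energy with zero-point energy above the separated molecules at ωB97M-V/def2-TZVP//B3LYP-D3(BJ)/ma-def2-SVP (with p functions on hydrogen) in a conductor-like polarizable continuum model of acetonitrile that comes to 18.4 kcal/mol. Going from electronic energy to electronic energy with zero-point energy at B3LYP-D3(BJ)/ma-def2-SVP (with p functions on hydrogen) in a conductor-like polarizable continuum model of acetonitrile moves the barrier, counted from the separated molecules, by 0.2 kcal/mol, which counts as about the same. The enthalpy of activation is the difference in enthalpy between the saddle point and the separated molecules, that is, the electronic energy difference with zero-point and thermal energy included. For this step the calculation has a barrier in enthalpy above the separated molecules at ωB97M-V/def2-TZVP//B3LYP-D3(BJ)/ma-def2-SVP (with p functions on hydrogen) in a conductor-like polarizable continuum model of acetonitrile that comes to 18.9 kcal/mol. Going from electronic energy to enthalpy at B3LYP-D3(BJ)/ma-def2-SVP (with p functions on hydrogen) in a conductor-like polarizable continuum model of acetonitrile moves the barrier, counted from the separated molecules, by 0.3 kcal/mol, which counts as about the same.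

Free energy is the next kind, and the harmonic treatment yields a barrier in free energy (harmonic, 1 atm) above the separated molecules at ωB97M-V/def2-TZVP//B3LYP-D3(BJ)/ma-def2-SVP (with p functions on hydrogen) in a conductor-like polarizable continuum model of acetonitrile that comes to 29.5 kcal/mol. Going from electronic energy to free energy (harmonic, 1 atm) at B3LYP-D3(BJ)/ma-def2-SVP (with p functions on hydrogen) in a conductor-like polarizable continuum model of acetonitrile raises the barrier, counted from the separated molecules, by 10.9 kcal/mol. The treatment of the low modes comes after that, with a barrier in free energy (low modes after Grimme, 1 atm) above the separated molecules at ωB97M-V/def2-TZVP//B3LYP-D3(BJ)/ma-def2-SVP (with p functions on hydrogen) in a conductor-like polarizable continuum model of acetonitrile that comes to 30.8 kcal/mol. Going from electronic energy to free energy (low modes after Grimme, 1 atm) at B3LYP-D3(BJ)/ma-def2-SVP (with p functions on hydrogen) in a conductor-like polarizable continuum model of acetonitrile raises the barrier, counted from the separated molecules, by 12.2 kcal/mol. A change of standard state yields a barrier in free energy (harmonic, 1 M) above the separated molecules at ωB97M-V/def2-TZVP//B3LYP-D3(BJ)/ma-def2-SVP (with p functions on hydrogen) in a conductor-like polarizable continuum model of acetonitrile that comes to 27.6 kcal/mol. With the low modes after Grimme, the same standard state yields a barrier in free energy (low modes after Grimme, 1 M) above the separated molecules at ωB97M-V/def2-TZVP//B3LYP-D3(BJ)/ma-def2-SVP (with p functions on hydrogen) in a conductor-like polarizable continuum model of acetonitrile that comes to 29.0 kcal/mol.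

The structures can also stay fixed while the functional varies. Keeping the structures of the saddle point and of the minima on both sides as B3LYP-D3(BJ)/ma-def2-SVP (with p functions on hydrogen) gave them, the barrier in electronic energy above the separated molecules in a conductor-like polarizable continuum model of acetonitrile is 11.3 kcal/mol at B3LYP-D3(BJ)/ma-def2-SVP (with p functions on hydrogen), 19.3 kcal/mol at M06-2X/def2-TZVP, 16.5 kcal/mol at PBE0-D3(BJ)/def2-TZVP and 18.6 kcal/mol at ωB97M-V/def2-TZVP.

Where the step leads is the last matter. The path has a reaction energy in electronic energy between the minima at the two ends of the path at ωB97M-V/def2-TZVP//B3LYP-D3(BJ)/ma-def2-SVP (with p functions on hydrogen) in a conductor-like polarizable continuum model of acetonitrile that comes to -7.7 kcal/mol. The step shows a reaction energy in electronic energy between the minima at the two ends of the path at B3LYP-D3(BJ)/ma-def2-SVP (with p functions on hydrogen) in a conductor-like polarizable continuum model of acetonitrile that comes to -7.6 kcal/mol. The calculation finds a reaction energy in electronic energy between the separate, relaxed molecules of the two sides at ωB97M-V/def2-TZVP//B3LYP-D3(BJ)/ma-def2-SVP (with p functions on hydrogen) in a conductor-like polarizable continuum model of acetonitrile that comes to -6.0 kcal/mol. The blind forecast of -7.0 kcal/mol for the reaction energy in electronic energy between the separate, relaxed molecules of the two sides at ωB97M-V/def2-TZVP//B3LYP-D3(BJ)/ma-def2-SVP (with p functions on hydrogen) in a conductor-like polarizable continuum model of acetonitrile was 1.0 kcal/mol too low, which counts as a hit.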